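The forecaster's first thought, on seeing `[H]/N=[C:1](\C)[NH:3][NH:9][NH2:7]`, concerned the ring that the reacting atoms must make. The structures themselves say this much. C1 is bonded to N3, N3 to N9, and N9 to the terminal N7. In the products `[H]/N=[C:1](\C)[NH2:7]` and `[H]/[N:3]=[N:9]/[H]`, C1 is bonded to N7. The C1-N7 bond forms, N3-C1 breaks, N9-N7 breaks, and N3-N9 rises to a double bond. The four reacting atoms close a ring of four atoms at the transition state.

The forecaster judged such a four-center shift to be geometrically awkward. It reasoned that the lone pair of the terminal nitrogen would have to reach the carbon at poor angles. Against that, the forecaster argued that several things should help. It thought that the nitrogen-nitrogen single bonds of the chain would be weak, so that letting one go should cost little. It reasoned that the amidine carbon would be electrophilic and should take up the incoming lone pair readily. It assumed that the departing nitrogen would be compensated by the double bond to its neighbour. The forecaster concluded that these helps should keep the barrier affordable. For the geometry, the forecaster pictured both breaking bonds stretched to roughly similar extents, and it expected the new bond to be about as far along. The forecaster inferred that making and breaking would be balanced in the ring, and with the moderate release of energy that it assumed the saddle point should be central.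

What has to be known to test any of this? The geometry comes before everything else. Where does the carbon-nitrogen bond start from? The optimised structure has an N3-C1 distance of 1.39 Å at the reactant end of the path. How long is it at the saddle point? There the same bond shows an N3-C1 distance of 1.91 Å at the transition state. On this length, the forecast of 1.95 Å for N3-C1 came out 0.04 Å too long, which counts as a hit.

The next question is the nitrogen-nitrogen bond that has to go. It begins with an N9-N7 distance of 1.41 Å at the reactant end of the path. At the top of the path the calculation finds an N9-N7 distance of 1.58 Å at the transition state. The forecast of 1.85 Å for N9-N7 came out 0.27 Å too long.

What of the new bond? The saddle point has a C1-N7 distance of 1.56 Å, and the path ends with a C1-N7 distance of 1.36 Å at the product end of the path.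

Lengths alone do not tell how far a bond has changed; for that a measure of bonding is needed, and its definition has to be fixed beforehand: bond orders are Wiberg bond orders in the IAO basis and charges are IAO charges, at B3LYP-D3(BJ)/def2-SVP. By this measure C1-N7 has covered 65% of the way to its product bond order at the transition state, and N3-C1 has covered 60% of the way to its product bond order. For the third bond, N9-N7 has covered 22% of the way to its product bond order. These bonds are thus less evenly advanced than the forecaster pictured, with N9-N7 behind the others. As for the sequence, along the path N9-N7 lags behind C1-N7. The bond between the two nitrogens that leave as a pair shows an N3-N9 bond order of 1.14 at the transition state. Is there one stage or several? The path runs in one stage. How evenly do the changes go? The computed measure is a synchronicity of 0.72 at the transition state. And where on the way from reactant to products does the saddle point stand? In the calculation, the three forming and breaking bonds have made 49% of their change in bond order on average at the transition state. Regarding its position, the blind forecast that the transition state would be central holds: this is a central transition state.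

Does charge move while the ring is closed? N3 carries -0.26 e on N3 at the reactant end of the path and -0.51 e on N3 at the transition state. N7 carries -0.46 e on N7 at the reactant end of the path and -0.22 e on N7 at the transition state.

What remains is the energy, and a height means nothing until its reference is named. The convention is this: barriers are counted from the minimum at the reactant end of the path; unless something else is named they are given in electronic energy, in the gas phase, at ωB97M-V/def2-TZVP//B3LYP-D3(BJ)/def2-SVP. How do the two ends of the path compare? The step comes with a reaction energy of -12.2 kcal/mol in electronic energy between the minima at the two ends of the path at ωB97M-V/def2-TZVP//B3LYP-D3(BJ)/def2-SVP in the gas phase. How high is the climb to the four-membered ring? The computed path has a 63.1 kcal/mol barrier in electronic energy above the minimum at the reactant end of the path at ωB97M-V/def2-TZVP//B3LYP-D3(BJ)/def2-SVP in the gas phase. Against that height, the blind forecast of 36.0 kcal/mol for the barrier in electronic energy above the minimum at the reactant end of the path at ωB97M-V/def2-TZVP//B3LYP-D3(BJ)/def2-SVP in the gas phase came out 27.1 kcal/mol too low.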